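`Fc1cc(F)cc([C:9]#[N+:3][N-:5][C:7](c2ccccc2)=[O:8])c1`

Which bonds have to be made, and which broken, among C9, N3, N5, C7 and O8 in this reaction: `Fc1cc(F)cc([C:9]#[N+:3][N-:5][C:7](c2ccccc2)=[O:8])c1>>Fc1cc(F)cc(-[c:9]2[o:8][c:7](-c3ccccc3)[n:5][n:3]2)c1`?

As drawn, from left to right, this step is a ring closure of an N-acyl nitrile imine to a 1,3,4-oxadiazole.

C9-O8 is the one bond that forms, and the drawn structures show no bond that breaks. The other changes are changes of order. C9-N3 drops to a double bond from the triple bond of the reactant. C7-O8 drops to a single bond from the carbonyl double bond. N5-C7 rises to a double bond from the single bond drawn in the reactant.

What does the starting molecule look like? It is one open chain, and its reacting atoms run in the sequence C9, N3, N5, C7, O8. C9 carries a phenyl ring with a fluorine on each of its two meta positions, and it is triple-bonded to N3. N3 bears a formal positive charge, and N5, next to it, bears a formal negative charge, so the molecule is neutral overall. N5 is joined by a single bond to C7, the carbon of a carbonyl group whose oxygen is O8. C7 also carries an unsubstituted phenyl ring.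

How many molecules take part? One: C9 and O8 are the two ends of the same chain, so the new bond joins two atoms of the reactant itself. No bond to hydrogen changes, and neither phenyl ring changes its own bonds.

What is new in the product? A five-membered ring of C9, N3, N5, C7 and O8 has closed, with O8 now bonded to both C9 and C7. The formal charges are gone. C9 still bears the difluorophenyl ring, and C7 the unsubstituted phenyl ring.

B3LYP-D3(BJ)/def2-SVP, gas phase, for energies, geometries and harmonic frequencies alike; in this class one molecule passes through the saddle point, and both barriers count from the reactant at its lowest located minimum. The energy that vibrations keep at absolute zero, the zero-point energy, differs between starting point and saddle point: that difference is added. 6.3 kcal/mol in electronic energy, 5.8 kcal/mol with zero-point energy: a correction of -0.5 kcal/mol. Over 97 counted reactions of the class: a median of -0.4 kcal/mol, -0.5 kcal/mol to -0.3 kcal/mol for four in five. Among these reactions a correction of -0.4 kcal/mol brought the electronic barrier to the one with zero-point energy, within a margin of 0.1 kcal/mol, in at least four cases in five. What the median correction gives here, 5.9 kcal/mol, misses the computed 5.8 kcal/mol by 0.1 kcal/mol: inside the margin.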